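`C1CC1[C:5]#[N+:2][O-:7].C[C:6]#[C:3]Br`

Cyclopropyl ring on C5, which is bound to N2, which carries O7; methyl on C6 and bromine on C3, at the two ends of the triple bond: that is what stands around the reacting atoms in `C1CC1[C:5]#[N+:2][O-:7].C[C:6]#[C:3]Br>>C[c:6]1[c:5](C2CC2)[n:2][o:7][c:3]1Br`.

As drawn, from left to right, this step is a 1,3-dipolar cycloaddition of a nitrile oxide to an alkyne.

Two bonds form, C5-C6 and O7-C3. The product `Cc1c(C2CC2)noc1Br` carries a five-membered ring.

The forecaster reasoned that the nitrile oxide was a reactive dipole and the alkyne a decent partner. It judged that the cyclopropyl group on C5 would hinder the approach very little. It expected the bromine on C3 to deactivate that carbon slightly toward O7. It also expected the extra substituent of an internal alkyne to slow the step a bit. For the other end of the path, the forecaster reasoned that two new sigma bonds and a stabilised ring should make the step strongly exothermic. It expected the bromine to alter that very little.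

Now the barrier itself. Energies are given in electronic energy at ωB97M-V/def2-TZVP//B3LYP-D3(BJ)/def2-SVP in the gas phase and a barrier is counted from the separated molecules, unless something else is named. The calculation gives a barrier of 17.2 kcal/mol at ωB97M-V/def2-TZVP//B3LYP-D3(BJ)/def2-SVP in the gas phase, in electronic energy, above the separated molecules. The blind forecast of 13.0 kcal/mol for the barrier in electronic energy above the separated molecules at ωB97M-V/def2-TZVP//B3LYP-D3(BJ)/def2-SVP in the gas phase lies 4.2 kcal/mol under the calculated value.

Zero-point energy comes in next, with a barrier of 18.0 kcal/mol at ωB97M-V/def2-TZVP//B3LYP-D3(BJ)/def2-SVP in the gas phase, in electronic energy with zero-point energy, above the separated molecules. As enthalpy the step shows a barrier of 17.6 kcal/mol at ωB97M-V/def2-TZVP//B3LYP-D3(BJ)/def2-SVP in the gas phase, in enthalpy, above the separated molecules. Free energy is the next kind, with a barrier of 29.4 kcal/mol at ωB97M-V/def2-TZVP//B3LYP-D3(BJ)/def2-SVP in the gas phase, in free energy (harmonic, 1 atm), above the separated molecules. The treatment of low modes gives a barrier of 30.0 kcal/mol at ωB97M-V/def2-TZVP//B3LYP-D3(BJ)/def2-SVP in the gas phase, in free energy (low modes after Grimme, 1 atm), above the separated molecules.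

The standard state fixes the concentration or pressure at which each species is counted before free energies are compared; for dissolved species it is a fixed concentration and no gas pressure.

The change of standard state brings a barrier of 27.5 kcal/mol at ωB97M-V/def2-TZVP//B3LYP-D3(BJ)/def2-SVP in the gas phase, in free energy (harmonic, 1 M), above the separated molecules. With both changes in place, the step stands at a barrier of 28.1 kcal/mol at ωB97M-V/def2-TZVP//B3LYP-D3(BJ)/def2-SVP in the gas phase, in free energy (low modes after Grimme, 1 M), above the separated molecules.

Now the level of theory. Level after level on the same structures (the saddle point and the minima on both sides, from B3LYP-D3(BJ)/def2-SVP), the barrier in electronic energy above the separated molecules in the gas phase reads 13.5 kcal/mol at B3LYP-D3(BJ)/def2-SVP, 18.6 kcal/mol at B3LYP/6-31G(d), 14.1 kcal/mol at PBE0-D3(BJ)/def2-SVP, 17.4 kcal/mol at ωB97X-D/def2-SVP and 17.2 kcal/mol at ωB97M-V/def2-TZVP. Taking the shifts one at a time, with B3LYP-D3(BJ)/def2-SVP as the reference, B3LYP/6-31G(d)//B3LYP-D3(BJ)/def2-SVP gives a barrier, counted from the separated molecules, that is 5.1 kcal/mol higher, in electronic energy in the gas phase. Next, with B3LYP-D3(BJ)/def2-SVP as the reference, ωB97X-D/def2-SVP//B3LYP-D3(BJ)/def2-SVP gives a barrier, counted from the separated molecules, that is 3.9 kcal/mol higher, in electronic energy in the gas phase. The third comparison runs the same way: with B3LYP-D3(BJ)/def2-SVP as the reference, PBE0-D3(BJ)/def2-SVP//B3LYP-D3(BJ)/def2-SVP moves the barrier, counted from the separated molecules, by no more than 0.6 kcal/mol, in electronic energy in the gas phase: the two values count as about the same.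

Solvent comes last, and the barrier, counted from the separated molecules, moves by 0.6 kcal/mol on the way from the gas phase into a conductor-like polarizable continuum model of toluene, at B3LYP-D3(BJ)/def2-SVP, in electronic energy: the two values count as about the same. A second continuum treatment comes next: the barrier, counted from the separated molecules, rises by 1.5 kcal/mol on the way from the gas phase into the SMD (solvation model based on density) continuum model of toluene, at B3LYP-D3(BJ)/def2-SVP, in electronic energy. The third case stands beside them: the barrier, counted from the separated molecules, moves by 1.0 kcal/mol on the way from the gas phase into a conductor-like polarizable continuum model of acetonitrile, at B3LYP-D3(BJ)/def2-SVP, in electronic energy: the two values count as about the same.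

Where does the step lead? The path closes with a reaction energy of -74.7 kcal/mol at B3LYP-D3(BJ)/def2-SVP in the gas phase, in electronic energy, between the minima at the two ends of the path. The same path carries a reaction energy of -80.5 kcal/mol at ωB97M-V/def2-TZVP//B3LYP-D3(BJ)/def2-SVP in the gas phase, in electronic energy, between the minima at the two ends of the path. The two sides show a reaction energy of -85.8 kcal/mol at ωB97M-V/def2-TZVP//B3LYP-D3(BJ)/def2-SVP in the gas phase, in electronic energy, between the separate, relaxed molecules of the two sides. The blind forecast of -58.0 kcal/mol for the reaction energy in electronic energy between the separate, relaxed molecules of the two sides at ωB97M-V/def2-TZVP//B3LYP-D3(BJ)/def2-SVP in the gas phase lies 27.8 kcal/mol over the calculated value.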